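What sits on the reacting atoms of `CC[CH2:2][C@@H:9](C=O)[O:4][C:8](SC)=[S:5]`? C9 carries the aldehyde group, a hydrogen and O4. O4 leads on to C8, which bears a methylthio group and the thione sulfur S5. Next to C9 stands C2, a methylene carbon with an ethyl group, and H2 is one of its two hydrogens.

What has to change to reach the two products? H2-S5 forms, and H2-C2 and C9-O4 break. C2-C9 rises to a double bond, O4-C8 rises to a double bond, and C8-S5 drops to a single bond. The reacting atoms C2, C9, O4, C8, S5 and H2 form a ring of six atoms at the transition state, where the aldehyde carbonyl group is s-cis to the forming C2-C9 double bond.

How hard should this be? The forecaster pictured a Chugaev-type elimination. The forecaster inferred its barrier from the high temperatures such eliminations need, and it judged that conjugation of the new double bond with the aldehyde would partly offset the s-cis penalty. The forecaster argued that a strong carbon-oxygen double bond would form at the expense of a thiocarbonyl. It expected the electronic energy to fall on the way to the products, and conjugation should push it further.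

Before any number can be judged, its zero must be fixed: barriers are counted from the reactant at its lowest located minimum; unless something else is named they are given in electronic energy, in the gas phase, at ωB97M-V/def2-TZVP//B3LYP-D3(BJ)/def2-SVP. How high is the saddle point, then? The calculation gives a barrier in electronic energy above the reactant at its lowest located minimum at ωB97M-V/def2-TZVP//B3LYP-D3(BJ)/def2-SVP in the gas phase that comes to 42.9 kcal/mol. The blind forecast of 34.0 kcal/mol for the barrier in electronic energy above the reactant at its lowest located minimum at ωB97M-V/def2-TZVP//B3LYP-D3(BJ)/def2-SVP in the gas phase was 8.9 kcal/mol too low.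

And the step as a whole? Between the two sides lies a reaction energy of 6.4 kcal/mol in electronic energy between the separate, relaxed molecules of the two sides at ωB97M-V/def2-TZVP//B3LYP-D3(BJ)/def2-SVP in the gas phase. The blind forecast of -8.0 kcal/mol for the reaction energy in electronic energy between the separate, relaxed molecules of the two sides at ωB97M-V/def2-TZVP//B3LYP-D3(BJ)/def2-SVP in the gas phase was 14.4 kcal/mol too low.

But which energy is the right one to quote? The free energy of activation is the free-energy gap between the reactant and the saddle point, the quantity that rate theory works with. The next kind brings a barrier in electronic energy with zero-point energy above the reactant at its lowest located minimum at ωB97M-V/def2-TZVP//B3LYP-D3(BJ)/def2-SVP in the gas phase that comes to 39.5 kcal/mol. Then comes a barrier in enthalpy above the reactant at its lowest located minimum at ωB97M-V/def2-TZVP//B3LYP-D3(BJ)/def2-SVP in the gas phase that comes to 39.4 kcal/mol. The free energy gives a barrier in free energy (harmonic, 1 atm) above the reactant at its lowest located minimum at ωB97M-V/def2-TZVP//B3LYP-D3(BJ)/def2-SVP in the gas phase that comes to 40.0 kcal/mol. Does the handling of low modes matter? The calculation has a barrier in free energy (low modes after Grimme, 1 atm) above the reactant at its lowest located minimum at ωB97M-V/def2-TZVP//B3LYP-D3(BJ)/def2-SVP in the gas phase that comes to 39.8 kcal/mol. A change of standard state brings a barrier in free energy (low modes after Grimme, 1 M) above the reactant at its lowest located minimum at ωB97M-V/def2-TZVP//B3LYP-D3(BJ)/def2-SVP in the gas phase that comes to 39.8 kcal/mol.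

What do other levels make of the same structures? On the geometries optimised at B3LYP-D3(BJ)/def2-SVP, the saddle point's and those of the minima on both sides, the barrier in electronic energy above the reactant at its lowest located minimum in the gas phase comes to 35.6 kcal/mol at B3LYP-D3(BJ)/def2-SVP, 36.2 kcal/mol at B3LYP/6-31G(d), 34.3 kcal/mol at B3LYP-D3(BJ)/def2-TZVP, 43.9 kcal/mol at M06-2X/def2-TZVP and 42.9 kcal/mol at ωB97M-V/def2-TZVP. Going from B3LYP-D3(BJ)/def2-SVP to M06-2X/def2-TZVP//B3LYP-D3(BJ)/def2-SVP, in electronic energy in the gas phase, raises the barrier, counted from the reactant at its lowest located minimum, by 8.3 kcal/mol.

One question remains: what does a surrounding medium do? Going from the gas phase to the SMD (solvation model based on density) continuum model of toluene at B3LYP-D3(BJ)/def2-SVP, in electronic energy, moves the barrier, counted from the reactant at its lowest located minimum, by 0.8 kcal/mol, which counts as about the same. Going from the gas phase to the SMD (solvation model based on density) continuum model of acetonitrile at B3LYP-D3(BJ)/def2-SVP, in electronic energy, lowers the barrier, counted from the reactant at its lowest located minimum, by 1.6 kcal/mol.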